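How high is the barrier of the step `[Cl:3][C:6][Cl:4].CC(C)(c1cc(F)cc(F)c1)[C:8]#[CH:5]>>CC(C)(c1cc(F)cc(F)c1)[C:8]1=[CH:5][C@@:6]1([Cl:3])[Cl:4]`, how long are the two new bonds at the transition state, and where on the path does that transition state stand?

The forecaster thought that the carbene carbon C6 would be electrophilic and would meet the triple bond with its empty p orbital aimed at the pi cloud. As drawn, from left to right, this step is an addition of a singlet carbene to an alkyne (a cyclopropene forms). Partner A is `[Cl:3][C:6][Cl:4]`, which bears Cl3, Cl4 and C6, and partner B is `[CH:5]#[C:8]C(C)(C)c1cc(F)cc(F)c1`, which bears C5 and C8.

The drawing settles the bookkeeping. C5 is the terminal carbon of the triple bond and bears hydrogen, while C8 bears the quaternary carbon with its two methyl groups and its difluorinated aryl ring. Two bonds form, C6-C5 and C6-C8. The product as drawn holds a three-membered ring with a double bond inside it. Both chlorine atoms stay on C6.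

The forecaster reasoned that the two chlorine atoms would temper the carbene by donating lone-pair density into its empty orbital. That donation should raise the barrier above that of a bare carbene. The forecaster thought that the pi bond of the alkyne would be held tightly, and that this should add to the climb as well. The forecaster argued that positive charge developing at the transition state would be better borne at the alkyl-substituted C8. It reasoned that C6 should therefore lie closer to the terminal carbon C5 and farther from C8. The forecaster concluded that the transition state would be early, with both new bonds still long beside those of the product.

What does the calculation give? The frontier orbitals are a place to start. The calculation places the HOMO of partner A at -7.1 eV at B3LYP-D3(BJ)/def2-SVP and the LUMO of partner A at -3.4 eV at B3LYP-D3(BJ)/def2-SVP. Partner B has the HOMO of partner B at -6.9 eV at B3LYP-D3(BJ)/def2-SVP and the LUMO of partner B at -0.7 eV at B3LYP-D3(BJ)/def2-SVP. Pairing the filled orbital of one partner with the empty orbital of the other yields two gaps to compare. The gap from the HOMO of partner A to the LUMO of partner B at B3LYP-D3(BJ)/def2-SVP, 6.4 eV, is larger than the gap from the HOMO of partner B to the LUMO of partner A at B3LYP-D3(BJ)/def2-SVP, 3.5 eV.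

The path itself is the next question. The path runs in one stage, and its saddle point carries a single imaginary frequency of 228i cm-1. Which atoms move in that mode? Of the stretching of the two forming bonds in the imaginary mode, C6-C5 makes up 24%, and of the stretching of the two forming bonds in the imaginary mode, C6-C8 makes up 76%.

How far apart are the atoms at this point? Each new bond has its own answer. The optimised structure has C6-C5 at 2.61 Å at the transition state, and the forecast of 2.20 Å for C6-C5 came out 0.41 Å too short. On the side of the substituted carbon stands C6-C8 at 2.16 Å; the forecast of 2.60 Å for C6-C8 came out 0.44 Å too long. C6-C8 at the transition state, 2.16 Å, is shorter than C6-C5, 2.61 Å. The finished ring has C6-C5 at 1.46 Å at the product end of the path and C6-C8 at 1.46 Å.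

Now the energies, which need their convention stated. What follows is electronic energy with zero-point energy at ωB97M-V/def2-TZVP on geometries from B3LYP-D3(BJ)/def2-SVP in the gas phase wherever nothing else is named, with each barrier counted from the separated molecules. How much does a surrounding continuum move the barrier? Going from the gas phase to a conductor-like polarizable continuum model of acetonitrile at B3LYP-D3(BJ)/def2-SVP, in electronic energy, raises the barrier, counted from the separated molecules, by 1.4 kcal/mol. Next, going from the gas phase to the SMD (solvation model based on density) continuum model of acetonitrile at B3LYP-D3(BJ)/def2-SVP, in electronic energy, moves the barrier, counted from the separated molecules, by 0.3 kcal/mol, which counts as about the same. Then, going from the gas phase to a conductor-like polarizable continuum model of toluene at B3LYP-D3(BJ)/def2-SVP, in electronic energy, moves the barrier, counted from the separated molecules, by 0.8 kcal/mol, which counts as about the same. Finally, going from the gas phase to the SMD (solvation model based on density) continuum model of toluene at B3LYP-D3(BJ)/def2-SVP, in electronic energy, moves the barrier, counted from the separated molecules, by 0.6 kcal/mol, which counts as about the same.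

The height of the climb itself remains. The calculation arrives at a barrier in electronic energy with zero-point energy above the separated molecules at ωB97M-V/def2-TZVP//B3LYP-D3(BJ)/def2-SVP in the gas phase that comes to 2.4 kcal/mol. The blind forecast of 8.0 kcal/mol for the barrier in electronic energy with zero-point energy above the separated molecules at ωB97M-V/def2-TZVP//B3LYP-D3(BJ)/def2-SVP in the gas phase came out 5.6 kcal/mol too high. Beyond the saddle point lies the product, with a reaction energy of -64.5 kcal/mol in electronic energy with zero-point energy between the separate, relaxed molecules of the two sides at ωB97M-V/def2-TZVP//B3LYP-D3(BJ)/def2-SVP in the gas phase.

One question is left: where on the path does the saddle point stand? Bond orders are Wiberg bond orders in the IAO basis and charges are IAO charges, at B3LYP-D3(BJ)/def2-SVP. The carbon-carbon bond of the alkyne has a C5-C8 bond order of 2.58 at the transition state. Around C6 the structure has a Cl3-C6 bond order of 1.20 and a C6-Cl4 bond order of 1.20. For the two new bonds, the bond order of C6-C5 at the transition state, 0.26, and that of C6-C8, 0.27, are about the same. Charge has moved between the partners as well: partner A has taken up 0.13 e of charge at the transition state, and partner B has given up 0.13 e of charge at the transition state. C6-C5 stands at 24% of its change in bond order at the transition state, and C6-C8 stands at 26% of its change in bond order. The two forming bonds have made 25% of their change in bond order on average. For the place of the saddle point on the path, the blind forecast that the transition state would be early holds: the saddle point is early.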